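In `[N-:2]=[N+:9]=[O:8].Cc1ccc([C:7]#[C:4]C)cc1>>Cc1ccc(-[c:7]2[o:8][n:9][n:2][c:4]2C)cc1` the alkyne carries two different groups on its reacting carbons: C7 bears a benzene ring with a methyl group para to the triple bond, and C4 bears a methyl group. The step drawn here, read from left to right, is a 1,3-dipolar cycloaddition of nitrous oxide to an alkyne. Nitrous oxide is a chain of three atoms, with N9 in the middle, the formal negative charge on N2, the formal positive charge on N9, and O8 at the other end. Neither N2 nor O8 bears a substituent. Two bonds form: O8-C7 joins the oxygen end to the aryl-bearing carbon, and N2-C4 joins the terminal nitrogen to the methyl-bearing carbon. O8-N9, drawn double in nitrous oxide, drops to a single bond, and C7-C4, a triple bond in the alkyne, becomes a ring bond. New in the product is a five-membered ring of O8, N9, N2, C4 and C7, in which C7 now bears oxygen and C4 nitrogen, and the formal charges of nitrous oxide are gone. Measured from the separated molecules, the two barriers share one level, B3LYP-D3(BJ)/def2-SVP in the gas phase, which also gave geometries and harmonic frequencies; in this class two molecules meet at the saddle point. No vibration is ever at rest; what all of them keep at absolute zero is the zero-point energy, and its change enters the barrier. With zero-point energy the barrier of this step reads 25.0 kcal/mol, in electronic energy 24.4 kcal/mol: they differ by the correction, +0.6 kcal/mol. The class is counted over 119 steps: their median correction is +0.6 kcal/mol, and four in five of them fall between +0.5 kcal/mol and +0.7 kcal/mol; the step told here lies inside that range. For a further step of the class: its electronic barrier plus 0.6 kcal/mol, margin 0.1 kcal/mol: enough in at least four of five counted steps. Checked on this step itself: 25.0 kcal/mol from the rule, 25.0 kcal/mol from the calculation, a distance of 0.0 kcal/mol, inside the margin.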